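Start from the groups on the reacting atoms in `c1ccc([N+:6](=[CH2:5])[O-:4])cc1.O=C[CH:9]=[CH2:1]>>O=C[C@@H:9]1[O:4][N:6](c2ccccc2)[CH2:5][CH2:1]1`. On the left, N6 carries a phenyl group and the oxygen O4, and it is joined by a double bond to C5, a methylene end; N6 bears the positive formal charge and O4 the negative one. In the other partner, C9 carries a formyl group and a double bond to C1, which is a methylene end too. On the right, the atoms O4, N6, C5, C1 and C9 stand in a ring of five atoms, with the phenyl group still on N6 and the formyl group still on C9.

The step drawn here, read from left to right, is a 1,3-dipolar cycloaddition of a nitrone to an alkene.

Reading across the arrow, two bonds form: C5-C1 joins the two methylene ends, and O4-C9 joins the oxygen to the carbon that bears the formyl group. C5-N6 drops to a single bond, and C1-C9 drops to a single bond as well. N6-O4 is drawn single on both sides. The transition state in this calculation is exo, with the formyl group s-cis to the C1-C9 double bond, and the reacting atoms form a ring of five atoms in it.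

The atoms to follow along the path are the pair C5 and C1 and the pair O4 and C9. What follows is electronic energy at B3LYP-D3(BJ)/def2-SVP in the gas phase, with each barrier counted from the complex of the two partners, wherever nothing else is named. Charges are IAO charges and bond orders are Wiberg bond orders in the IAO basis. Look at C5-C1 and O4-C9: the point at 2% of the stretch of the path in which the bonds change has an electronic energy at B3LYP-D3(BJ)/def2-SVP in the gas phase of 2.0 kcal/mol above the complex of the two partners, with 2.66 Å for C5-C1 (bond order 0.09), 2.62 Å for O4-C9 (0.06).

Where on the way does the transition state lie? The transition state comes at 36% of the stretch of the path in which the bonds change.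

How far have the two forming bonds come by then? The two forming bonds have made 32% of their change in bond order at the transition state, on average: by that measure (under 40% early, over 60% late) it is early; where it lies on the way, in per cent of the stretch, is another measure.

Which of the two, C5-C1 or O4-C9, has come further there? At the transition state, C5-C1 is further along than O4-C9.

How high does the transition state stand? The calculation gives a barrier of 6.2 kcal/mol in electronic energy above the complex of the two partners at B3LYP-D3(BJ)/def2-SVP in the gas phase. Beside it stands a barrier of 10.5 kcal/mol in electronic energy above the complex of the two partners at ωB97M-V/def2-TZVP//B3LYP-D3(BJ)/def2-SVP in the gas phase.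

Do C5-C1 and O4-C9 change together or one after the other? Along the path O4-C9 lags behind C5-C1. The path runs in one stage.

By what point has each of these bonds made half of its change? C5-C1 has made half of its change by 41% of the stretch of the path in which the bonds change, and O4-C9 has made half of its change by 68% of that stretch.

Read C5-C1 and O4-C9 once more: the point at 98% of the stretch of the path in which the bonds change has an electronic energy at B3LYP-D3(BJ)/def2-SVP in the gas phase of 19.1 kcal/mol below the complex of the two partners, with 1.55 Å for C5-C1 (bond order 0.97), 1.60 Å for O4-C9 (0.83). From the point at 98% of that stretch the energy has 5.8 kcal/mol yet to fall to the minimum at the product end of the path. The step has a reaction energy of -24.9 kcal/mol in electronic energy between the minima at the two ends of the path at B3LYP-D3(BJ)/def2-SVP in the gas phase.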